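`C[C:8](=O)[C@@:7]1(c2ccoc2)[CH:2]=[CH:3][CH:1]=[CH:4]1`

Reading the drawing, for later me. C7 is the saturated carbon of the ring and bears no hydrogen. It carries two groups: an acetyl group, attached through its carbonyl carbon C8, and a furan ring, attached through a furan carbon that is not next to the furan oxygen. Besides C7, C8 bears a methyl group and the carbonyl oxygen. The ring neighbours of C7 are C2 and C4, and each bears one hydrogen. The molecule has one five-membered carbon ring. Its diene runs C2, C3, C1, C4, so C2-C3 and C1-C4 are the two double bonds, C3-C1 is the single bond linking them, and the diene's two ends, C2 and C4, are both joined to C7.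

The step with its labels: `C[C:8](=O)[C@@:7]1(c2ccoc2)[CH:2]=[CH:3][CH:1]=[CH:4]1>>C[C:8](=O)[C@@H:2]1[C:7](c2ccoc2)=[CH:4][CH:1]=[CH:3]1`

The step drawn here, read from left to right, is a [1,5]-sigmatropic shift of an acyl group around a cyclopentadiene ring.

One bond breaks and one forms, both at C8: C8-C7 breaks and C8-C2 forms. The acetyl group therefore ends up on C2, a ring neighbour of its old carbon, with the methyl group and the carbonyl oxygen still on C8. The ring bonds change as well. C2-C3 drops to a single bond, and so does C1-C4. C3-C1 rises to a double bond, and so does C7-C4.

New in the product `C[C:8](=O)[C@H:2]1[CH:3]=[CH:1][CH:4]=[C:7]1c1ccoc1`: C2 is now the saturated ring carbon, bearing the acetyl group and its own hydrogen, while C7 is a doubly bonded ring carbon bearing the furan ring. The new diene has C7 and C3 as its ends, both joined to C2.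

Counted from the reactant at its lowest located minimum; in this class one molecule passes through the saddle point; all at B3LYP-D3(BJ)/def2-SVP in the gas phase, the geometries and harmonic frequencies too. Added here is the change in zero-point energy, the energy that a molecule's vibrations keep even at absolute zero. 19.0 kcal/mol in electronic energy, 17.9 kcal/mol with zero-point energy: a correction of -1.1 kcal/mol. In the 145 reactions counted for this class the median correction is -1.0 kcal/mol, four in five from -1.5 kcal/mol to -0.8 kcal/mol. Taking 1.0 kcal/mol off the electronic barrier of each of these reactions gave the one with zero-point energy to within 0.5 kcal/mol in at least four cases in five: the margin to keep. What the median correction gives here, 18.0 kcal/mol, misses the computed 17.9 kcal/mol by 0.1 kcal/mol: inside the margin.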